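`COC(OC)[Si:3](C)(C)[CH2:4][C:1]#[N:6]`

Silicon Si3 carries two methyl groups and a dimethoxymethyl group, and its fourth bond goes to the methylene carbon C4. C4 is joined to C1, the carbon of the cyano group, and C1 ends in the nitrogen N6. The step as drawn is `COC(OC)[Si:3](C)(C)[CH2:4][C:1]#[N:6]>>COC(OC)[Si:3](C)(C)[N:6]=[C:1]=[CH2:4]`. As drawn, from left to right, this step is a 1,3 shift of silicon from carbon to nitrogen in alpha-silyl nitriles.

What has to change? The Si3-C4 bond breaks and the Si3-N6 bond forms. In the drawing, C4-C1 rises to a double bond and C1-N6 drops to a double bond.

What should that cost, judging from the structures alone? The forecaster pictured silicon bridging C4 and N6 across C1. The forecaster reasoned that silicon can expand its coordination and that its long, polarizable bonds would keep such a bridge affordable. A small ring, a bent nitrile and a partly lost silicon-carbon bond should each cost energy, and the forecaster concluded that the barrier would carry these costs.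

And the product? The forecaster judged the silicon-nitrogen bond somewhat stronger than the silicon-carbon bond. The forecaster expected the product to lie above the reactant, since ketenimines should be less stable than their nitrile tautomers. The stronger silicon-nitrogen bond should pay back part of that cost.

How high is the saddle point? Here the level is ωB97M-V/def2-TZVP//B3LYP-D3(BJ)/def2-SVP in the gas phase, energies are told in electronic energy and a barrier is measured from the reactant at its lowest located minimum, save where something else is named. Counted this way, the climb comes out as a 51.3 kcal/mol barrier above the reactant at its lowest located minimum, in electronic energy at ωB97M-V/def2-TZVP//B3LYP-D3(BJ)/def2-SVP in the gas phase. The blind forecast of 35.0 kcal/mol for the barrier in electronic energy above the reactant at its lowest located minimum at ωB97M-V/def2-TZVP//B3LYP-D3(BJ)/def2-SVP in the gas phase came out 16.3 kcal/mol too low.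

What does each further kind of energy do to that figure? Zero-point energy comes first, with a 50.2 kcal/mol barrier above the reactant at its lowest located minimum, in electronic energy with zero-point energy at ωB97M-V/def2-TZVP//B3LYP-D3(BJ)/def2-SVP in the gas phase. The enthalpy of activation is the enthalpy difference between the saddle point and the starting structure, which is the electronic energy difference with zero-point and thermal terms included. The calculation arrives here at a 49.8 kcal/mol barrier above the reactant at its lowest located minimum, in enthalpy at ωB97M-V/def2-TZVP//B3LYP-D3(BJ)/def2-SVP in the gas phase. Free energy is next, at a 51.4 kcal/mol barrier above the reactant at its lowest located minimum, in free energy (harmonic, 1 atm) at ωB97M-V/def2-TZVP//B3LYP-D3(BJ)/def2-SVP in the gas phase. The treatment of the low modes brings a 50.9 kcal/mol barrier above the reactant at its lowest located minimum, in free energy (low modes after Grimme, 1 atm) at ωB97M-V/def2-TZVP//B3LYP-D3(BJ)/def2-SVP in the gas phase. The standard state is the remaining choice, with a 51.4 kcal/mol barrier above the reactant at its lowest located minimum, in free energy (harmonic, 1 M) at ωB97M-V/def2-TZVP//B3LYP-D3(BJ)/def2-SVP in the gas phase and a 50.9 kcal/mol barrier above the reactant at its lowest located minimum, in free energy (low modes after Grimme, 1 M) at ωB97M-V/def2-TZVP//B3LYP-D3(BJ)/def2-SVP in the gas phase.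

From where is the climb counted? So far the zero has been the reactant at its lowest located minimum. The minimum at the reactant end of the path is a starting point of its own. From there the calculation finds a 50.7 kcal/mol barrier above the minimum at the reactant end of the path, in electronic energy at ωB97M-V/def2-TZVP//B3LYP-D3(BJ)/def2-SVP in the gas phase.

Where does the step lead? The step has a reaction energy of 9.8 kcal/mol between the reactant and the product, each at its lowest located minimum, in electronic energy at ωB97M-V/def2-TZVP//B3LYP-D3(BJ)/def2-SVP in the gas phase. The path shows a reaction energy of 9.3 kcal/mol between the minima at the two ends of the path, in electronic energy at ωB97M-V/def2-TZVP//B3LYP-D3(BJ)/def2-SVP in the gas phase. The geometry method yields a reaction energy of 7.8 kcal/mol between the minima at the two ends of the path, in electronic energy at B3LYP-D3(BJ)/def2-SVP in the gas phase. The blind forecast of 4.0 kcal/mol for the reaction energy in electronic energy between the reactant and the product, each at its lowest located minimum at ωB97M-V/def2-TZVP//B3LYP-D3(BJ)/def2-SVP in the gas phase came out 5.8 kcal/mol too low.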